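Read from the structures as drawn, the reaction is `CC(=O)[C:5]#[N+:8][O-:7].C/[CH:6]=[CH:2]\C#N>>CC(=O)[C:5]1=[N:8][O:7][C@H:2](C#N)[C@@H:6]1C`.

As drawn, from left to right, this step is a 1,3-dipolar cycloaddition of a nitrile oxide to an alkene.

The nitrile oxide `CC(=O)[C:5]#[N+:8][O-:7]` carries an acetyl group on C5: the carbonyl carbon of that group is bonded directly to C5, and C5 is joined by a triple bond to N8. N8 bears a formal positive charge and is bonded to O7, which bears a formal negative charge. The alkene `C/[CH:6]=[CH:2]\C#N` offers two reacting carbons joined by a double bond. C6 bears a methyl group and one hydrogen; C2 bears a cyano group and one hydrogen. The methyl and cyano groups are drawn on the same side of that double bond, the Z arrangement.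

Two bonds form, each between the two molecules. C5-C6 joins the acetyl-bearing carbon to the methyl-bearing carbon, and O7-C2 joins the oxygen to the cyano-bearing carbon. In the same step C5-N8 drops to a double bond and C6-C2 drops to a single bond. N8-O7 is drawn as a single bond on both sides of the arrow. At the saddle point the five reacting atoms C5, C6, C2, O7 and N8 form a ring.

The product `CC(=O)[C:5]1=[N:8][O:7][C@H:2](C#N)[C@@H:6]1C` holds a new five-membered ring, closed by C5-C6 and O7-C2. In it N8 and O7 carry no formal charge, C5 keeps its acetyl group, and C2 and C6 are drawn as stereocentres.

Both barriers count from the separated molecules, at B3LYP-D3(BJ)/def2-SVP in the gas phase, with geometries and harmonic frequencies of that level; in this class two molecules meet at the saddle point. The energy that vibrations keep at absolute zero, the zero-point energy, differs between starting point and saddle point: that difference is added. In electronic energy 6.7 kcal/mol, with zero-point energy 7.5 kcal/mol: this reaction's correction comes to +0.8 kcal/mol. In the 1,460 reactions counted for this class the median correction is +0.8 kcal/mol, four in five from +0.2 kcal/mol to +1.2 kcal/mol. What to try on a further reaction of the class: add 0.8 kcal/mol, allow a margin of 0.6 kcal/mol; at least four cases in five stayed inside that. 6.7 kcal/mol plus 0.8 kcal/mol makes 7.5 kcal/mol; computed: 7.5 kcal/mol; the gap, 0.0 kcal/mol, lies inside the margin.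

How often such an estimate holds was counted on some computed cases of the class; for further cases it may hold less often.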